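Notes to self on this one, groups first: `CC[C:6]1=[CH:2][O:3][C:9]1(C)C>>CC[C:6]([CH:2]=[O:3])=[C:9](C)C`. C9 carries two methyl groups and no hydrogen, C6 carries an ethyl group, and C2 has a single hydrogen. O3 has no substituent; both of its bonds are ring bonds. The reactant is one small ring with four members, three carbons and an oxygen, and its one double bond is carbon-carbon. That double bond runs between C2 and C6, O3 links C2 to C9, and C9 is joined back to C6. Now the change. O3-C9 breaks and the ring is gone. In the same step C2-C6 drops to a single bond, O3-C2 rises to a double bond, and C6-C9 rises to a double bond. The product is an open-chain aldehyde: O3 is now the carbonyl oxygen on C2, and C6 now bears the aldehyde group and a new double bond to C9. Of this reaction's class 58 reactions are computed by us and summarised on a card (the numbers of one class's reactions, counted together); each is, as drawn, a four-electron ring opening of a 2H-oxete; they all start from 2H-oxete, 3-methyl-2H-oxete, or a 2,2-dimethyl-2H-oxete with a group at position 3. All energies here are electronic, at ωB97M-V/def2-TZVP//B3LYP-D3(BJ)/def2-SVP in the gas phase, and a barrier is measured from the minimum at the reactant end of the path. The barriers on the card centre on a median of 27.9 kcal/mol and, for eight of ten, stay between 25.6 kcal/mol and 30.1 kcal/mol. The card checks itself: one member is left out and estimated by the median of the rest, and so each in turn; the mean miss is 1.4 kcal/mol, and for 76% of the members the estimate comes within two kcal/mol. For this reaction, left out of the count, the card says 27.9 kcal/mol. For this reaction the calculation gives a barrier of 29.6 kcal/mol. Among the card's barriers this one lies inside the span that holds eight of ten. By 1.7 kcal/mol the estimate is too low: a miss about as large as the card's mean error, 1.4 kcal/mol. At the saddle point, the card has O3-C9 between 2.06 Å and 2.12 Å in eight of ten reactions and estimates 2.09 Å; calculated: 2.07 Å.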